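`CC(C)(c1c(F)c(F)c(F)c(F)c1F)[C:1]#[CH:8].Cl[B:4](Cl)[Cl:2]`

Reading off the drawing: the alkyne carbon C1 carries a quaternary carbon with two methyl groups and a pentafluorophenyl ring on it, and the other alkyne carbon, C8, carries one hydrogen. The partner is boron trichloride, with B4 bearing three chlorines, one of them labelled Cl2. The reaction as drawn is `CC(C)(c1c(F)c(F)c(F)c(F)c1F)[C:1]#[CH:8].Cl[B:4](Cl)[Cl:2]>>CC(C)(c1c(F)c(F)c(F)c(F)c1F)/[C:1](=[CH:8]/[B:4](Cl)Cl)[Cl:2]`. The step drawn here, read from left to right, is a haloboration of an alkyne, boron and the halogen adding to one side over four centres.

The alkyne is terminal, with C8 at its open end. The aryl ring has six carbons and five fluorines, and it is attached to the quaternary carbon through its one carbon that bears no fluorine. Every atom in both reactants is drawn neutral, and B4 is three-coordinate. Two bonds form in this step: C8-B4 joins the terminal carbon to boron, and C1-Cl2 puts a chlorine on the internal carbon. One bond breaks: B4-Cl2, which takes that same chlorine off boron. C8-C1 is drawn as a triple bond in the alkyne and as a double bond in the product. What is new in the product is a vinyl boron compound: C8 now bears the dichloroboryl group, C1 bears Cl2, and Cl2 and B4 stand on the same side of the double bond.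

Barriers from the separated molecules, in electronic energy, in the gas phase, on geometries optimised at B3LYP-D3(BJ)/def2-SVP. This step's barrier is 6.6 kcal/mol at B3LYP-D3(BJ)/def2-SVP and 10.8 kcal/mol at B3LYP-D3(BJ)/def2-TZVP: it moves by +4.2 kcal/mol. Computed alike, 87 steps of its class show a median move of +4.1 kcal/mol; the middle eight tenths reach from +2.8 kcal/mol to +5.2 kcal/mol: this step lies inside that span. For a next step computed alike, put the B3LYP-D3(BJ)/def2-TZVP barrier at the B3LYP-D3(BJ)/def2-SVP barrier plus the class's median, allowance 1.3 kcal/mol: for eight of ten or more of the counted steps the allowance was enough. Before anything is added, this step's two barriers stand 4.2 kcal/mol apart; counting the median in, the sum is 10.7 kcal/mol, the distance 0.1 kcal/mol: within the allowance. This step is itself among the 87 steps counted.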